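`C[B:8](C)[C:5](C)(C)[C:6](c1cccnc1)=[O:2]`

On the left, boron B8 carries two methyl groups and sits on C5. C5 carries two methyl groups of its own, which leaves it with no hydrogen, and it is joined to the ketone carbon C6. C6 holds O2 and a six-membered pyridine ring, whose nitrogen stands one carbon away from the ring carbon joined to C6. The whole step as drawn is `C[B:8](C)[C:5](C)(C)[C:6](c1cccnc1)=[O:2]>>C[B:8](C)[O:2][C:6](c1cccnc1)=[C:5](C)C`. On the right, boron keeps its two methyl groups and sits on O2. B8-O2 forms and B8-C5 breaks. C5-C6 rises to a double bond and C6-O2 drops to a single bond. The step drawn here, read from left to right, is a 1,3-shift of boron from carbon to oxygen in an alpha-boryl ketone.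

How high is the hill that boron has to cross on its way from carbon to oxygen? And if a chemist quotes one number for that hill, which energy, which method and which medium stand behind it?

To have a starting point: what follows is electronic energy at ωB97M-V/def2-TZVP on geometries from B3LYP-D3(BJ)/def2-SVP in the gas phase, with each barrier counted from the reactant at its lowest located minimum, wherever nothing else is named. For the step itself the calculation finds a 9.2 kcal/mol barrier in electronic energy above the reactant at its lowest located minimum at ωB97M-V/def2-TZVP//B3LYP-D3(BJ)/def2-SVP in the gas phase.

A synthetic chemist wants more than the bare electronic figure, so the next question is what each correction does to it. With zero-point energy included, the step shows a 9.2 kcal/mol barrier in electronic energy with zero-point energy above the reactant at its lowest located minimum at ωB97M-V/def2-TZVP//B3LYP-D3(BJ)/def2-SVP in the gas phase. Enthalpy brings an 8.5 kcal/mol barrier in enthalpy above the reactant at its lowest located minimum at ωB97M-V/def2-TZVP//B3LYP-D3(BJ)/def2-SVP in the gas phase. Harmonic free energy puts the step at a 10.8 kcal/mol barrier in free energy (harmonic, 1 atm) above the reactant at its lowest located minimum at ωB97M-V/def2-TZVP//B3LYP-D3(BJ)/def2-SVP in the gas phase. Treating the low modes after Grimme gives a 10.2 kcal/mol barrier in free energy (low modes after Grimme, 1 atm) above the reactant at its lowest located minimum at ωB97M-V/def2-TZVP//B3LYP-D3(BJ)/def2-SVP in the gas phase.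

The standard state of a free energy for a dissolved species is the reference concentration at which that species is taken to be present, and the free energy is quoted for that concentration. Harmonic free energy on the molar footing gives a 10.8 kcal/mol barrier in free energy (harmonic, 1 M) above the reactant at its lowest located minimum at ωB97M-V/def2-TZVP//B3LYP-D3(BJ)/def2-SVP in the gas phase. With the low modes after Grimme, the molar figure is a 10.2 kcal/mol barrier in free energy (low modes after Grimme, 1 M) above the reactant at its lowest located minimum at ωB97M-V/def2-TZVP//B3LYP-D3(BJ)/def2-SVP in the gas phase.

Now hold the structures still and swap the method. Keeping the structures of the saddle point and of the minima on both sides as B3LYP-D3(BJ)/def2-SVP gave them, the barrier in electronic energy above the reactant at its lowest located minimum in the gas phase is 9.6 kcal/mol at B3LYP-D3(BJ)/def2-SVP, 7.8 kcal/mol at PBE0-D3(BJ)/def2-TZVP, 12.3 kcal/mol at ωB97X-D/6-311+G(d,p), 9.7 kcal/mol at ωB97X-D/def2-SVP and 9.2 kcal/mol at ωB97M-V/def2-TZVP. Each change can also be read against the method that made the geometries. First, in electronic energy in the gas phase, the change from B3LYP-D3(BJ)/def2-SVP to PBE0-D3(BJ)/def2-TZVP//B3LYP-D3(BJ)/def2-SVP lowers the barrier, counted from the reactant at its lowest located minimum, by 1.8 kcal/mol. Next, in electronic energy in the gas phase, the change from B3LYP-D3(BJ)/def2-SVP to ωB97X-D/6-311+G(d,p)//B3LYP-D3(BJ)/def2-SVP raises the barrier, counted from the reactant at its lowest located minimum, by 2.7 kcal/mol. Then, in electronic energy in the gas phase, the change from B3LYP-D3(BJ)/def2-SVP to ωB97X-D/def2-SVP//B3LYP-D3(BJ)/def2-SVP moves the barrier, counted from the reactant at its lowest located minimum, by 0.1 kcal/mol: the two values count as about the same.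

Last comes the medium around the molecule. To begin with, the barrier, counted from the reactant at its lowest located minimum, moves by 0.5 kcal/mol on the way from the gas phase into a conductor-like polarizable continuum model of toluene, at B3LYP-D3(BJ)/def2-SVP, in electronic energy: the two values count as about the same. Next, the barrier, counted from the reactant at its lowest located minimum, moves by 0.4 kcal/mol on the way from the gas phase into the SMD (solvation model based on density) continuum model of toluene, at B3LYP-D3(BJ)/def2-SVP, in electronic energy: the two values count as about the same. Then, the barrier, counted from the reactant at its lowest located minimum, moves by 0.9 kcal/mol on the way from the gas phase into a conductor-like polarizable continuum model of acetonitrile, at B3LYP-D3(BJ)/def2-SVP, in electronic energy: the two values count as about the same. Finally, the barrier, counted from the reactant at its lowest located minimum, moves by 0.7 kcal/mol on the way from the gas phase into the SMD (solvation model based on density) continuum model of acetonitrile, at B3LYP-D3(BJ)/def2-SVP, in electronic energy: the two values count as about the same.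

Where does the step lead once boron is on oxygen? The step has a reaction energy of -25.0 kcal/mol in electronic energy between the minima at the two ends of the path at B3LYP-D3(BJ)/def2-SVP in the gas phase. The step shows a reaction energy of -23.2 kcal/mol in electronic energy between the minima at the two ends of the path at ωB97M-V/def2-TZVP//B3LYP-D3(BJ)/def2-SVP in the gas phase.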